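I start with what is drawn. The common reactant is `CC[C:6]#[N+:2][CH2-:5]`, with a bare methylene end at C5 and an ethyl group on C6. One alkene is `CCC(=O)[C:3](C)=[CH2:8]`. The other is `COC(=O)C[C:3](C)=[CH2:8]`. In both alkenes C8 is a bare methylene end and C3 bears a methyl group. The one thing that varies is the other group on C3, an atom that gains a bond. In the propanoyl member the ketone carbonyl sits directly on C3. In the (methoxycarbonyl)methyl member a methylene spacer stands between C3 and the ester group.

I write the propanoyl reaction out: `CC[C:6]#[N+:2][CH2-:5].CCC(=O)[C:3](C)=[CH2:8]>>CCC(=O)[C@@:3]1(C)[CH2:5][N:2]=[C:6](CC)[CH2:8]1`. C6-C8 forms and C5-C3 forms. The product `CCC(=O)[C@@]1(C)CN=C(CC)C1` holds a five-membered ring.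

What would one expect from these structures? The forecaster reasoned that the common reactant would attack as a nucleophile, so the barrier would turn on how readily the alkene would accept electron density. The forecaster expected only a weak inductive pull from the ester group across its spacer, and it expected that alkene to behave like an ordinary olefin. The forecaster expected the ketone to lower the empty orbital of its alkene. It reasoned that negative charge building at C3 would spread onto the carbonyl oxygen. The forecaster concluded that the propanoyl member would have the lower barrier by a clear margin.

What follows is electronic energy at ωB97M-V/def2-TZVP on geometries from B3LYP-D3(BJ)/def2-SVP in the gas phase, with each barrier counted from the separated molecules, wherever nothing else is named. The blind forecast that the propanoyl member would have the lower barrier holds: the barrier in electronic energy above the separated molecules at ωB97M-V/def2-TZVP//B3LYP-D3(BJ)/def2-SVP in the gas phase for the propanoyl member, 0.8 kcal/mol, is lower than that for the (methoxycarbonyl)methyl member, 7.9 kcal/mol. On the size of the gap, the blind forecast of 5.0 kcal/mol for the gap by which the propanoyl member would lie below the other, both barriers taken in electronic energy above the separated molecules at ωB97M-V/def2-TZVP//B3LYP-D3(BJ)/def2-SVP in the gas phase, came out 2.1 kcal/mol too small. I note the effect of the one change on the barrier: the barrier in electronic energy above the separated molecules at ωB97M-V/def2-TZVP//B3LYP-D3(BJ)/def2-SVP in the gas phase of the propanoyl member lies 7.1 kcal/mol below that of the (methoxycarbonyl)methyl member.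

Now the transition states. I begin at C3, the atom carrying the changed group. The bond to ask about is C5-C3. C5-C3 at the transition state of the (methoxycarbonyl)methyl member, 2.54 Å, is shorter than that bond at the transition state of the propanoyl member, 2.71 Å. Then C6-C8. C6-C8 at the transition state of the propanoyl member, 2.35 Å, is shorter than that bond at the transition state of the (methoxycarbonyl)methyl member, 2.41 Å. I compare the two bonds inside each member. C6-C8 at the transition state of the propanoyl member, 2.35 Å, is shorter than C5-C3, 2.71 Å. C5-C3 at the transition state of the (methoxycarbonyl)methyl member, 2.54 Å, is longer than C6-C8, 2.41 Å.

How far have the bonds come? Bond orders are Wiberg bond orders in the IAO basis, at B3LYP-D3(BJ)/def2-SVP. The mean share of their change in bond order that the two forming bonds have made at the transition state of the (methoxycarbonyl)methyl member, 23%, and that at the transition state of the propanoyl member, 20%, are about the same. At the transition state of the (methoxycarbonyl)methyl member, C6-C8 and C5-C3 are about equally far along. How evenly do they change? The synchronicity at the transition state of the propanoyl member, 0.73, is smaller than that at the transition state of the (methoxycarbonyl)methyl member, 0.96. And the place on the path? The transition state is early in both members.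

Where does the step end? The reaction energy in electronic energy between the separate, relaxed molecules of the two sides at ωB97M-V/def2-TZVP//B3LYP-D3(BJ)/def2-SVP in the gas phase for the propanoyl member, -75.8 kcal/mol, is higher than that for the (methoxycarbonyl)methyl member, -80.1 kcal/mol.

Does the C5-C3 distance at the transition state go with the barrier in this pair?

In this pair the lower barrier in electronic energy above the separated molecules at ωB97M-V/def2-TZVP//B3LYP-D3(BJ)/def2-SVP in the gas phase goes with the longer C5-C3 distance at the transition state.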